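What sits on the reacting atoms? Read it off the reaction as drawn, `F[C:2]F.C[C:6](C)=[CH:8]C(=O)C(F)(F)F>>C[C:6]1(C)[C:2](F)(F)[C@@H:8]1C(=O)C(F)(F)F`, and you find two fluorines on C2, two methyl groups on C6, and on C8 one hydrogen and a carbonyl group whose carbon bears a trifluoromethyl group. As drawn, from left to right, this step is an addition of a singlet carbene to an alkene (cyclopropanation).

Now take the molecules one at a time. On the left, the carbene is difluorocarbene: C2 is bonded to its two fluorines and to nothing else. Its partner is an open-chain ketone in which C6 and C8 share a double bond, with the carbonyl group attached at C8. What stands on the right? A single molecule whose three-membered ring carries that carbonyl group. Which bonds are new? C2-C6 forms, and C2-C8 forms, both at the carbene carbon. And what is gone? The double bond: C6-C8 drops to a single bond. Which ring carbon bears four different groups? C8, and the drawing gives it a fixed configuration.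

By reaction energy is meant the difference between the separate, relaxed molecules of the two sides; one set of geometries, optimised at B3LYP-D3(BJ)/def2-SVP, serves both levels; the energies are electronic, in the gas phase. For this step the calculation gives a reaction energy of -51.1 kcal/mol at B3LYP-D3(BJ)/def2-SVP and of -41.4 kcal/mol at B3LYP-D3(BJ)/def2-TZVP; that is a shift of +9.7 kcal/mol. Among the 134 steps counted for this class, the shift has its median at +9.4 kcal/mol; +8.7 kcal/mol to +10.1 kcal/mol holds eight of ten; this step is among those counted and lies inside that span. As to a further step of the class, the estimate of the reaction energy at B3LYP-D3(BJ)/def2-TZVP is the value at B3LYP-D3(BJ)/def2-SVP plus 9.4 kcal/mol, usually to within 0.7 kcal/mol, that span's farthest reach from its median; such a margin covers the move from one level to the other and says nothing of the error left at the second. For this step the rule yields -51.1 kcal/mol plus 9.4 kcal/mol, that is -41.7 kcal/mol, against -41.4 kcal/mol at B3LYP-D3(BJ)/def2-TZVP, a gap of 0.3 kcal/mol, inside the margin.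

How often such an estimate holds was counted on some computed cases of the class; for further cases it may hold less often.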